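Let us put the step on the board: `[NH:7]=[NH:3].COC(=O)c1ccc([C:5](C)=[O:2])cc1>>COC(=O)c1ccc([C@@H:5](C)[OH:2])cc1.[N:7]#[N:3]`. The forecaster thought of the dinitrogen on the right of the arrow, and it reasoned that forming it would make the step strongly exothermic. The forecaster argued that this driving force should keep the transition state away from the product side.

The step drawn here, read from left to right, is a transfer of two hydrogens from cis-diimide to a carbonyl group. Partner A is `[NH:7]=[NH:3]`, which bears N3, H7, N7 and H3, and partner B is `COC(=O)c1ccc([C:5](C)=[O:2])cc1`, which bears O2 and C5. Partner A has one hydrogen on each nitrogen, H7 on N7 and H3 on N3. Partner B has its carbonyl group at C5, with a methyl group on that carbon and, across the ring, an ester group. Reading the drawing with the labels in hand, we see that H7-N7 and N3-H3 break, that H7-C5 and H3-O2 form, that C5-O2 drops to a single bond and that N7-N3 rises to a triple bond.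

Now we follow the forecaster to the height of the barrier. The forecaster judged that the two hydrogens would travel differently. H3 should move to O2 like a proton going to a lone pair, which the forecaster thought easy. H7 would carry hydride character on its way to C5, and it would have to attack a carbon that the forecaster thought only modestly electrophilic. The forecaster reasoned that the polarised carbonyl group would match poorly with the nearly symmetric pair of nitrogen-hydrogen bonds, and it expected part of the conjugation with the ring to be lost. The forecaster inferred a figure for the barrier from these costs.

Then come the distances. The forecaster pictured the nitrogen-hydrogen bonds as stretched but unbroken at the saddle point. The forecaster assumed that the proton-like transfer to oxygen would run ahead, and it expected H3-O2 to be about as long as H7-N7. The forecaster concluded that such a saddle point would be central.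

We leave that reasoning on the left of the board and open the calculation. The path has a single stage, and the saddle point carries a single imaginary frequency of 873i cm-1. Within that mode, H3-O2 makes up 37% of the stretching of the four forming and breaking bonds in the imaginary mode and H7-C5 makes up 28% of the stretching of the four forming and breaking bonds in the imaginary mode. N3-H3 makes up 22% of the stretching of the four forming and breaking bonds in the imaginary mode and H7-N7 makes up 13% of the stretching of the four forming and breaking bonds in the imaginary mode.

We take the nitrogen-hydrogen bonds next. The computed path opens with an H7-N7 distance of 1.06 Å at the reactant end of the path beside an N3-H3 distance of 1.06 Å. The optimised structure has an H7-N7 distance of 1.16 Å at the transition state. The forecast of 1.32 Å for H7-N7 was 0.16 Å too long. H7-N7 at the transition state, 1.16 Å, and N3-H3, 1.17 Å, are about the same.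

On the oxygen side, the new bond settles at an H3-O2 distance of 0.96 Å at the product end of the path. Back at the transition state we find an H3-O2 distance of 1.34 Å at the transition state. The forecast of 1.30 Å for H3-O2 was 0.04 Å too short, which counts as a hit. The carbon side remains: an H7-C5 distance of 1.59 Å, set against an H7-C5 distance of 1.11 Å at the product end of the path. Along the path H3-O2 and H7-C5 change together, and along the path N3-H3 and H7-N7 change together.

By bond order is meant the Wiberg bond order in the IAO basis, by charge the IAO charge, at B3LYP-D3(BJ)/def2-SVP. How far has each bond come? For the bonds being made, the bond order of H7-C5 at the transition state, 0.22, is smaller than that of H3-O2, 0.31. For the bonds being given up, the bond order of H7-N7 at the transition state, 0.67, is larger than that of N3-H3, 0.59. Between the heavy atoms we read N7-N3 with a bond order of 2.23 at the transition state and C5-O2 with a bond order of 1.42. On the side of H7, H7-C5 stands at 21% of its change in bond order and H7-N7 stands at 24% of its change in bond order. On the side of H3, H3-O2 stands at 29% of its change in bond order and N3-H3 stands at 29% of its change in bond order. On average the four forming and breaking bonds stand at 26% of their change in bond order. The blind forecast that the transition state would be central does not hold: this is an early transition state.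

Charge moves as well. Partner A has given up 0.20 e of charge at the transition state, and partner B has taken up 0.20 e of charge at the transition state. The atom N7 shows a charge of -0.19 e on N7 at the reactant end of the path and a charge of -0.10 e on N7 at the transition state. The atom N3 shows a charge of -0.19 e on N3 at the reactant end of the path and a charge of -0.12 e on N3 at the transition state.

That leaves the height of the climb. The level is ωB97M-V/def2-TZVP//B3LYP-D3(BJ)/def2-SVP in the gas phase and the energies are given in electronic energy, unless something else is named; a barrier is counted from the complex of the two partners. The calculation assigns the step as a whole a reaction energy in electronic energy between the minima at the two ends of the path at ωB97M-V/def2-TZVP//B3LYP-D3(BJ)/def2-SVP in the gas phase that comes to -62.0 kcal/mol. For the barrier itself, on the geometries optimised at B3LYP-D3(BJ)/def2-SVP, the saddle point's and those of the minima on both sides, the barrier in electronic energy above the complex of the two partners in the gas phase comes to 3.4 kcal/mol at B3LYP-D3(BJ)/def2-SVP, 7.1 kcal/mol at B3LYP/6-31G(d), 1.7 kcal/mol at PBE0-D3(BJ)/def2-SVP, 3.1 kcal/mol at PBE0-D3(BJ)/def2-TZVP and 9.4 kcal/mol at ωB97M-V/def2-TZVP. The blind forecast of 27.0 kcal/mol for the barrier in electronic energy above the complex of the two partners at ωB97M-V/def2-TZVP//B3LYP-D3(BJ)/def2-SVP in the gas phase was 17.6 kcal/mol too high.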